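`C[C:1]1([CH2:2][NH2:3])[N:9]=[N:4]1`

The ring in which the bonds change has five members: C1, C2, N3, H3 and N4. In the reactant `C[C:1]1([CH2:2][NH2:3])[N:9]=[N:4]1` four of its links are ordinary bonds, C1 to C2, C2 to N3, N3 to H3, and N4 to C1. The fifth, between H3 and N4, is open. C1 is also part of a ring of three atoms with N9 and N4, and it bears a methyl group.

What has to happen can be read off the products, `C[C:1]1=[N:9][NH:4]1` and `[NH:3]=[CH2:2]`. N4-H3 forms. N3-H3 breaks. C1-C2 breaks, and with it the molecule falls into two fragments. C2-N3 rises to a double bond in the imine fragment. Inside the small ring the double bond moves: C1-N9 rises to a double bond and N9-N4 drops to a single bond.

Three questions are open. Where do the atoms stand, and what is the energy, at chosen places on the way? Where does the transition state lie? Do the hydrogen transfer and the carbon-carbon cleavage go as one event, and how do they compare at the top?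

Two conventions are needed to follow the path. For the energies, unless something else is named, an energy here is an electronic energy at B3LYP-D3(BJ)/def2-SVP in the gas phase, and a barrier is counted from the minimum at the reactant end of the path. For the bonding, the bond orders are of Wiberg's kind, in the IAO basis and the charges are IAO charges.

Look at H3 between its two nitrogen atoms, and at the link that holds the aminomethyl arm to the ring. The calculation finds that at 26% of the stretch of the path in which the bonds change the electronic energy at B3LYP-D3(BJ)/def2-SVP in the gas phase is 36.2 kcal/mol above the minimum at the reactant end of the path, with N4-H3 at 1.59 Å (bond order 0.14), N3-H3 at 1.05 Å (0.78), C1-C2 at 1.87 Å (0.80).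

Does the path pause anywhere between reactant and products? According to the calculation, the path has a single stage.

Where on that path is the top? The calculation finds that the transition state comes at 53% of the stretch of the path in which the bonds change. As to its character, judged by how far the bond changes have come, the transition state is late.

How do the three bonds stand against each other at that top? For the two bonds to hydrogen, N4-H3 and N3-H3 are about equally far along at the transition state. Against the carbon-carbon bond, at the transition state, N4-H3 is further along than C1-C2, and N3-H3 is further along than C1-C2 at the transition state.

Where does each bond pass the middle of its change? The calculation finds that N4-H3 reaches half of its change at 41% of the stretch of the path in which the bonds change, and that N3-H3 reaches half of its change at 41% of that stretch. For the bond between the fragments, C1-C2 reaches half of its change at 49% of that stretch.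

How high is the top? The path itself gives a 61.8 kcal/mol barrier in electronic energy above the minimum at the reactant end of the path at B3LYP-D3(BJ)/def2-SVP in the gas phase. On the same geometries, the second method gives a 69.6 kcal/mol barrier in electronic energy above the minimum at the reactant end of the path at ωB97M-V/def2-TZVP//B3LYP-D3(BJ)/def2-SVP in the gas phase.

What remains is the far side of the top. The things to look at there are the separation of C1 from C2 and the distance of H3 from the nitrogen it came from. The calculation finds that at 77% of the stretch of the path in which the bonds change the electronic energy at B3LYP-D3(BJ)/def2-SVP in the gas phase is 56.9 kcal/mol above the minimum at the reactant end of the path, with N4-H3 at 1.07 Å (bond order 0.79), N3-H3 at 1.69 Å (0.13), C1-C2 at 2.25 Å (0.17).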